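Take the reaction as drawn, `CC(=O)[N-:6][N+:4](C)=[CH2:1].C[CH:8]=[CH2:9]>>CC(=O)[N:6]1[N:4](C)[CH2:1][C@@H:8](C)[CH2:9]1`, and start with what sits on the reacting atoms. In the molecule on the left, `CC(=O)[N-:6][N+:4](C)=[CH2:1]`, C1 is a methylene end: it carries two hydrogens and a double bond to N4. N4 carries a methyl group and the formal positive charge. Next to it stands N6, with the formal negative charge, and N6 carries an acetyl group, whose carbonyl carbon is bonded directly to that nitrogen. And the alkene, `C[CH:8]=[CH2:9]`? It is propene. C8 carries one hydrogen and a methyl group, C9 is a methylene end with two hydrogens, and these two carbons share the double bond.

The step drawn here, read from left to right, is a 1,3-dipolar cycloaddition of an azomethine imine to an alkene.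

What has to change on the way from left to right? Two bonds form: C1-C8 is one new bond, and N6-C9 is the other new bond. C1-N4 drops to a single bond, and C8-C9 drops to a single bond. Which end of the alkene goes where? You can read that off the product, `CC(=O)[N:6]1[N:4](C)[CH2:1][C@@H:8](C)[CH2:9]1`. The methylene end C1 is joined to C8, the carbon with the methyl group, and N6 is joined to C9, the methylene end of the alkene. The bond between the two nitrogens stays in place. Walk round the product and you count a five-membered ring of two nitrogens and three carbons: N6, N4, C1, C8, C9. Each group stays on its atom: the acetyl group on N6, one methyl group on N4, the other on C8. The product is drawn with no formal charge on either nitrogen, and with a defined configuration at C8. Both new bonds belong to this one step, and its transition state has the exo shape. So what do you want to know next? How far along its path does the saddle point of this step lie, and does this step go with its class?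

A bond's progress is the share made of its change in Wiberg bond order from end to end of the path; the energies, electronic, in the gas phase, at B3LYP-D3(BJ)/def2-SVP, count from the complex of the two partners. The step has a barrier of 9.3 kcal/mol and a reaction energy of -41.4 kcal/mol. The saddle point has C1-C8 at 2.25 Å (bond order 0.33) and N6-C9 at 2.29 Å (bond order 0.28). 31%: so far, on the mean, the two forming bonds have come at the saddle point; over 120 steps of the class, computed alike, the median is 31%, and the middle eight tenths run from 27% to 34%: this step lies inside that span. Halved at the median of their reaction energies, -37.5 kcal/mol, these steps show a median of 31% at the saddle points of the more downhill half and of 32% in the other half: within a point of each other: in this class the two halves do not part; this step is of the more downhill half. Its class beside two others computed alike, in the order of their median reaction energies; each gives that median and the median of how far the bonds have come at the saddle points: this step's class, 120 steps: -37.5 kcal/mol, 31%; a six-electron ring closure of a dienylketene to a cyclohexa-2,4-dienone, 94 steps: -28.2 kcal/mol, 28%; a 1,3-dipolar cycloaddition of nitrous oxide to an alkene, 71 steps: +0.9 kcal/mol, 42%. Within 4 points of the median of this step's class: there lie eight of ten or more of its steps, and so much a next step of the class has to allow for. At the more reliable ωB97M-V/def2-TZVP the median reaction energy for the 1,3-dipolar cycloaddition of nitrous oxide to an alkene would be about -5 kcal/mol in place of +0.9 kcal/mol, so over half of the steps counted for it are downhill, not uphill.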